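Take the step as it stands on the board: `CS[C:4](=[S:1])[O:8][CH2:2][C@H:6](C)c1ccccc1>>CS[C:4]([SH:1])=[O:8].C[C:6](c1ccccc1)=[CH2:2]`.

As drawn, from left to right, this step is a Chugaev elimination.

Which bonds have to be made and broken? H6-S1 forms, H6-C6 breaks, and C2-O8 breaks. Where does the hydrogen go? H6 passes from C6 to S1.

Now look at the molecules, beginning on the left, where you have just one: `CS[C:4](=[S:1])[O:8][CH2:2][C@H:6](C)c1ccccc1`, a xanthate ester. Its C4 carries the thione sulfur S1, the oxygen O8 and a methylsulfanyl group. O8 is bonded to the methylene carbon C2, and C2 is bonded to C6. And what sits on C6? It bears H6, a methyl group and a phenyl group, and the drawing gives it a defined configuration.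

On the right you have two molecules. One is `CS[C:4](=[O:8])[SH:1]`, in which C4 holds the carbonyl oxygen O8, the thiol sulfur S1 with the former H6 on it, and the methylsulfanyl group. Here O8-C4 rises to a double bond and C4-S1 drops to a single bond. The other is `[CH2:2]=[C:6](C)c1ccccc1`, alpha-methylstyrene. In it C6-C2 rises to a double bond, with a methylene end at C2, and C6 is no longer a stereocentre.

At the transition state, S1, C4, O8, C2, C6 and H6 form a ring of six atoms.

Each reaction energy is taken between the separate, relaxed molecules of the two sides; the comparison is of electronic energies in the gas phase; one set of geometries, optimised at B3LYP-D3(BJ)/def2-SVP, serves both levels.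

From B3LYP-D3(BJ)/def2-SVP to ωB97M-V/def2-TZVP this step's reaction energy goes from 11.5 kcal/mol to 9.8 kcal/mol, a shift of -1.7 kcal/mol.

Within the class, over 148 counted steps, the median shift is -2.2 kcal/mol, with eight of ten between -3.2 kcal/mol and -0.7 kcal/mol; among those counted, this step lies inside that span.

With a further step of this class in hand, take 2.2 kcal/mol off the value at B3LYP-D3(BJ)/def2-SVP, and the result estimates its reaction energy at ωB97M-V/def2-TZVP; the margin is 1.5 kcal/mol, that span's farthest reach from its median; the margin is on the shift between the two levels alone, not on how accurate either level is.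

Worked on this step, 11.5 kcal/mol less 2.2 kcal/mol makes 9.3 kcal/mol; the value computed at ωB97M-V/def2-TZVP is 9.8 kcal/mol, a gap of 0.5 kcal/mol, inside the margin.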